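What exactly is drawn? It is `c1(ccc(cc1)-[c:5]1[n:7][n:10][c:8](C)[n:9][n:6]1)C(Nc1n(CCC)nnn1)=O.[CH:2]1CC[CH:4]=1>>[C@:8]12(C)[C@H:2]3[C@@H:4]([C@@:5](c4ccc(cc4)C(Nc4nnnn4CCC)=O)([N:6]=[N:9]2)[N:7]=[N:10]1)CC3`. The forecaster's first thought was that the tetrazine ring would act as an electron-poor diene through C5 and C8, and that the cyclobutene would act as the dienophile through C2 and C4. The drawing shows a cycloaddition of an alkene to a tetrazine, as far as the bicycle that still holds nitrogen. The forecaster was shown the drawings, the changing bonds, the method and the questions, and no number.

What can be read off the drawing? C5 carries the aryl ring and C8 carries the methyl group. Two bonds form, C5-C4 and C8-C2. C4-C2 becomes single. N6-N9 turns into a double bond, and N10-N7 becomes a double bond. In the drawn product, C5 and C8 are linked by three bridges, and C4 and C2 form one of them.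

What would have to be weighed to reach a barrier? The forecaster judged that the four-membered ring would make the alkene somewhat keener to react than an unbridged cis alkene. It thought the alkene not especially electron-rich. The forecaster reasoned that the methyl group would slightly lower the reactivity of the tetrazine, and that the aryl group with its carboxamide substituent would slightly raise it. It concluded that the diene would be moderately activated. The forecaster argued that disrupting the tetrazine ring would carry a price, and that favourable orbital interaction would offset much of that price. It reasoned that the binding of the two partners would add to a barrier counted from the bound pair.

What would the two new bonds look like at the saddle point? The forecaster expected the two ends of the ring to differ only slightly. It reasoned that C5 would pyramidalise less readily, since its aryl group would conjugate with the ring. It thought that C8 would be the more accessible carbon. The forecaster concluded that C8-C2 would be slightly shorter than C5-C4.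

Now each of these claims needs its number, and the reader should ask where the numbers come from. Both energies and geometries were taken from the neural network potential OrbMol v2. The potential mimics ωB97M-V/def2-TZVPD. A small network trained on similar steps at the potential's target DFT level corrected geometries and energies alike. Gas-phase electronic energy is meant, measured from the complex of both partners.

How high is the step? The calculation shows a 14.9 kcal/mol barrier. As to the height, the blind forecast of 16.0 kcal/mol for the barrier proved 1.1 kcal/mol too high. The start is one located arrangement of the partners, in one conformer, which need not be the lowest.

And the energy of the whole step? The drawn product comes with a reaction energy of -23.4 kcal/mol, from the first minimum to the last.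

What has to be known next is how far each bond has changed at the transition state. GFN2-xTB provided charges and Wiberg bond orders. The two new bonds appear as C5-C4 with a bond order of 0.27 at the saddle and C8-C2 with a bond order of 0.31. The alkene of the cyclobutene appears as C4-C2 with a bond order of 1.52. Around C5, the ring has C5-N6 with a bond order of 1.23 and C5-N7 with a bond order of 1.24. Around C8, it has N9-C8 with a bond order of 1.22 and C8-N10 with a bond order of 1.23. The two nitrogen pairs show N6-N9 with a bond order of 1.55 and N10-N7 with a bond order of 1.54.

Has charge moved between the partners? The substrate has taken up electron density at the transition state, and the cyclobutene has given up electron density at the transition state.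

That leaves the distances, each of which needs a scale. For the bond at C5, the calculation places a C5-C4 distance of 1.55 Å at the product end of the path, and the computed saddle point has a C5-C4 distance of 2.18 Å in the transition structure. The forecast of 2.25 Å for C5-C4 turned out 0.07 Å too long. For the bond at C8, the same two places give C8-C2 measuring 1.54 Å at the end of the path and a C8-C2 distance of 2.12 Å in the transition state. On this second distance, the forecast of 2.20 Å for C8-C2 lay 0.08 Å too long.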